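The reactant `C[C:7](=O)[CH2:5][NH:1][N:3](C)[OH:6]` is an open chain. The methylene carbon C5 is bonded on one side to the carbonyl carbon C7 of an acetyl group and on the other to N1, which carries one hydrogen. N1 is bonded to N3, and N3 bears a methyl group and the hydroxyl oxygen O6. The products are `C/[N:3]=[NH+:1]\[CH2-:5]`, in which C5 is drawn with a negative and N1 with a positive formal charge, and `C[C:7](=O)[OH:6]`, where the hydroxyl group now sits on the acetyl carbon. Reading one side against the other gives the list of changes. C7-O6 forms. C5-C7 breaks. N3-O6 breaks. The atoms C7, C5, N1, N3 and O6 are linked in this sequence in the chain, and the new bond joins the two ends, so the reacting atoms make up a ring of five in the transition state. The hydroxyl group thus passes from nitrogen to carbon while the acetyl group leaves the methylene carbon.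

Three questions are open. In which sequence do the three bonds change? Where on the path does the transition state lie? How high is the barrier?

Two conventions are needed to follow the path. For the energies, the level is B3LYP-D3(BJ)/def2-SVP in the gas phase and the energies are given in electronic energy, unless something else is named; a barrier is counted from the minimum at the reactant end of the path. For the bonds, the bond orders are of Wiberg's kind, in the IAO basis and the charges are IAO charges.

The thing to look at near the reactant end is the distance between the hydroxyl oxygen and the carbonyl carbon, next to the two bonds that are drawn as broken in the products. The calculation gives that at 3% of the stretch of the path in which the bonds change the electronic energy at B3LYP-D3(BJ)/def2-SVP in the gas phase is 8.5 kcal/mol above the minimum at the reactant end of the path, with C7-O6 at 2.20 Å (bond order 0.12), C5-C7 at 1.54 Å (0.94), N3-O6 at 1.59 Å (0.83).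

The summit is the next place to locate, and here the transition state lies at 40% of the stretch of the path in which the bonds change. The climb to it comes out as a barrier of 27.5 kcal/mol in electronic energy above the minimum at the reactant end of the path at B3LYP-D3(BJ)/def2-SVP in the gas phase. A single-point energy on the same geometry gives a barrier of 31.9 kcal/mol in electronic energy above the minimum at the reactant end of the path at ωB97M-V/def2-TZVP//B3LYP-D3(BJ)/def2-SVP in the gas phase.

How do the three bonds stand relative to one another at this point? For the oxygen atom and its two partners, N3-O6 is further along than C7-O6 at the transition state. For the carbonyl carbon and its two partners, at the transition state, C7-O6 is further along than C5-C7.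

Beyond the summit the carbon-carbon bond is the one to watch, alongside what remains between nitrogen and oxygen. According to the calculation, at 76% of the stretch of the path in which the bonds change the electronic energy at B3LYP-D3(BJ)/def2-SVP in the gas phase is 13.1 kcal/mol above the minimum at the reactant end of the path, with C7-O6 at 1.41 Å (bond order 0.94), C5-C7 at 1.96 Å (0.37), N3-O6 at 2.51 Å (0.05).

The question of sequence remains, and it is taken pair by pair. For the two bonds at oxygen, along the path C7-O6 lags behind N3-O6. For the two bonds at the carbonyl carbon, along the path C7-O6 changes before C5-C7.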